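Notes to self on this one step, as drawn: `C[C:7](=O)[CH:1](C)C.[H]/N=[CH:4]\N>>C[CH2:1]C.[H]/N=[C:4](\N)[C:7](C)=O`.

The forecaster pictured a four-center exchange from the first look at the structures, with nothing cyclic in the allowed sense to help it. Partner A is `[H]/N=[CH:4]\N`, which bears H4 and C4, and partner B is `C[C:7](=O)[CH:1](C)C`, which bears C1 and C7. Reading the drawing, C7 is the carbonyl carbon of partner B. It carries a methyl group and the oxygen, and it is joined to C1, the isopropyl carbon. C4 of partner A carries H4 and two nitrogens. C1-C7 breaks and C4-H4 breaks, while C1-H4 forms and C7-C4 forms. The isopropyl end leaves as `CCC`, and the acyl group ends up on C4 in `[H]/N=C(\N)C(C)=O`. The reacting atoms form a ring of four atoms at the transition state.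

The forecaster judged this exchange a demanding process for a neutral, closed-shell pair of molecules. It reasoned that the carbonyl should ease the acyl shift somewhat, since the carbon-oxygen pi system could take up electron density as C7 bonds to both C1 and C4. The two nitrogens were thought to stabilise positive character on C4 as H4 departs. The forecaster expected C1 to remain a poor leaving group even as a secondary carbon. It concluded that the help from the acyl group and the nitrogens would temper the barrier of such an exchange.

For the geometry, the forecaster expected C1-C7 to be stretched past a normal single bond and yet to be still interacting. It expected C4-H4 to be extended as well, with H4 on its way toward C1. The forecaster reasoned that the bonds being broken and formed were alike in type and strength and that the reaction would not be strongly exothermic. It concluded that the transition state should sit near the middle of the path.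

Now the calculation. One convention to keep in mind for the energies: unless something else is named, an energy here is an electronic energy at M06-2X/def2-TZVP on geometries from B3LYP-D3(BJ)/def2-SVP in the gas phase, and a barrier is counted from the complex of the two partners.

What does each partner pay? The 36.2 kcal/mol of electronic energy to distort partner A, the 39.0 kcal/mol of electronic energy to distort partner B and the electronic interaction energy of -4.0 kcal/mol between them add up to the barrier of 71.2 kcal/mol in electronic energy above the separated molecules at B3LYP-D3(BJ)/def2-SVP in the gas phase. Side by side, the electronic distortion energy of partner A at B3LYP-D3(BJ)/def2-SVP in the gas phase, 36.2 kcal/mol, is smaller than that of partner B, 39.0 kcal/mol.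

How high is the climb from the complex? One answer is a barrier in electronic energy above the complex of the two partners at ωB97M-V/def2-TZVP//B3LYP-D3(BJ)/def2-SVP in the gas phase that comes to 83.5 kcal/mol. The answer these notes count by is a barrier in electronic energy above the complex of the two partners at M06-2X/def2-TZVP//B3LYP-D3(BJ)/def2-SVP in the gas phase that comes to 82.0 kcal/mol. The blind forecast of 57.0 kcal/mol for the barrier in electronic energy above the complex of the two partners at M06-2X/def2-TZVP//B3LYP-D3(BJ)/def2-SVP in the gas phase was 25.0 kcal/mol too low.

On to the geometry, bond by bond, beginning with the bond that holds H4 on partner A. The path has a C4-H4 distance of 1.10 Å at the reactant end of the path and then a C4-H4 distance of 1.46 Å at the transition state. The forecast of 1.45 Å for C4-H4 was 0.01 Å too short, which counts as a hit.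

Next is the bond that joins C7 to the isopropyl carbon. The calculation has a C1-C7 distance of 1.53 Å at the reactant end of the path and then a C1-C7 distance of 1.96 Å at the transition state. The forecast of 2.20 Å for C1-C7 was 0.24 Å too long.

The two new bonds of the ring complete the set, with a C1-H4 distance of 1.48 Å and a C7-C4 distance of 1.95 Å.

How far has each bond come? A note on the terms: bond orders are Wiberg bond orders in the IAO basis and charges are IAO charges, at B3LYP-D3(BJ)/def2-SVP. For the two bonds that break, C4-H4 stands at 74% of its change in bond order at the transition state, and C1-C7 stands at 52% of its change in bond order. For the two bonds that form, C1-H4 stands at 23% of its change in bond order, and C7-C4 stands at 42% of its change in bond order. The four changes taken as a set carry a synchronicity of 0.79 at the transition state. On average the four forming and breaking bonds stand at 48% of their change in bond order at the transition state. The path runs in one stage. The blind forecast that the transition state would be central holds: the transition state is central.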